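Which bonds have to be made and broken in `C[N-:4][N+:1]#[C:5]C(F)(F)F.CC(=O)OCC[C:7]#[CH:3]>>CC(=O)OCC[c:7]1[n:4](C)[n:1][c:5](C(F)(F)F)[cH:3]1`, beginning with C5-C3 and N4-C7?

The step drawn here, read from left to right, is a 1,3-dipolar cycloaddition of a nitrile imine to an alkyne.

The two new bonds are C5-C3 and N4-C7, and each joins one end of a chain of three atoms to one end of the alkyne. No atom leaves its partner in this step, and no bond is drawn as broken. The molecule that holds the chain of three atoms is `C[N-:4][N+:1]#[C:5]C(F)(F)F`, and the chain runs N4, N1, C5. N4 carries a methyl group and the negative formal charge. N1 carries the positive formal charge and is joined to C5 by a triple bond. C5 carries a trifluoromethyl group. The other molecule on the left, `[CH:3]#[C:7]CCOC(C)=O`, is an acetate ester with a terminal alkyne at the other end of its chain. Its triple bond is C3-C7: C3 carries a hydrogen, and C7 carries a two-carbon chain that ends at the ester oxygen. The right-hand side is one neutral molecule, `CC(=O)OCC[c:7]1[cH:3][c:5](C(F)(F)F)[n:1][n:4]1C`, with no formal charges as drawn. Its five-membered ring runs N4, N1, C5, C3, C7 and closes back to N4. C5-N1 and C3-C7 are drawn as triple bonds on the left and stand as ring bonds on the right.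

Both levels are run on one set of geometries, from B3LYP-D3(BJ)/def2-SVP; all energies are electronic energies in the gas phase; each reaction energy is taken between the separate, relaxed molecules of the two sides. The reaction energy of this step is -116.4 kcal/mol at M06-2X/def2-TZVP, -120.2 kcal/mol at ωB97M-V/def2-TZVP; that is a shift of -3.8 kcal/mol. Among the 384 steps counted for this class, the median shift is -4.0 kcal/mol, with eight of ten between -5.1 kcal/mol and -3.1 kcal/mol; this step, one of those counted, lies inside that span. With a further step of this class in hand, the class's rule gives that step's reaction energy at ωB97M-V/def2-TZVP as the one at M06-2X/def2-TZVP less 4.0 kcal/mol; 1.1 kcal/mol is the margin, as far as that span reaches from the median; such a margin covers the move from one level to the other and says nothing of the error left at the second. This step by the rule: -116.4 kcal/mol less 4.0 kcal/mol comes to -120.4 kcal/mol; at ωB97M-V/def2-TZVP the calculation gives -120.2 kcal/mol, 0.2 kcal/mol away, inside the margin.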